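Before any number, look at what is on the reacting atoms. In `[CH:1]#[N+:3][NH-:5]` the chain of three atoms runs C1, N3, N5, and each end carries one hydrogen and no other group. In `COC(=O)[C:2](CO)=[CH2:9]` the double bond runs between C2 and C9. C2 carries both the ester group and the hydroxymethyl group, while C9 is a bare methylene end. A synthetic chemist sees the fork at once: the two ends of the chain can meet the two ends of the double bond in two ways, and either way a five-membered ring closes.

On the path named substituted carbon at carbon, C1-C2 forms and N5-C9 forms, as in `[CH:1]#[N+:3][NH-:5].COC(=O)[C:2](CO)=[CH2:9]>>COC(=O)[C@@:2]1(CO)[CH:1]=[N:3][NH:5][CH2:9]1`. That gives `COC(=O)[C@@:2]1(CO)[CH:1]=[N:3][NH:5][CH2:9]1`, with the carbon bearing the two groups bonded to the ring carbon C1 and to the methylene C9. On the path named substituted carbon at nitrogen, C1-C9 forms and N5-C2 forms, as in `[CH:1]#[N+:3][NH-:5].COC(=O)[C:2](CO)=[CH2:9]>>COC(=O)[C@@:2]1(CO)[NH:5][N:3]=[CH:1][CH2:9]1`. That gives `COC(=O)[C@:2]1(CO)[CH2:9][CH:1]=[N:3][NH:5]1`, with the same carbon bonded to the ring nitrogen N5 and to the methylene C9. On both paths C2-C9 drops to a single bond and C1-N3 drops to a double bond. The transition states of both have the reacting atoms in a ring of five atoms, with the ester carbonyl group s-trans to the reacting double bond.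

From the structures alone the forecaster reasoned that the ester group would polarize the double bond toward C2 and leave C9 electron-poor. The forecaster thought that the larger donor lobe of the chain would sit on C1 and the larger acceptor lobe of the alkene on C9. It reasoned that matching those lobes would put C1 on C9 and N5 on C2. The forecaster argued that a nitrogen end bearing only a hydrogen would tolerate the two groups on C2 better than the carbon end would. It argued that the rival path would place developing negative character on the ester-bearing carbon, and mistakenly held that the ester group could not stabilize it there, though an ester does stabilize negative charge on the carbon that bears it. The forecaster expected that the substituted carbon at nitrogen path would have the lower barrier, and it guessed a size for the gap.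

Barriers are counted from the separated molecules; unless something else is named they are given in electronic energy, in the gas phase, at ωB97M-V/def2-TZVP//B3LYP-D3(BJ)/def2-SVP. Taking the two barriers side by side, the blind forecast that the substituted carbon at nitrogen path would have the lower barrier holds: the barrier in electronic energy above the separated molecules at ωB97M-V/def2-TZVP//B3LYP-D3(BJ)/def2-SVP in the gas phase on the substituted carbon at carbon path, 3.8 kcal/mol, is higher than that on the substituted carbon at nitrogen path, 0.8 kcal/mol. The blind forecast of 2.5 kcal/mol for the gap by which the substituted carbon at nitrogen path would lie below the other, both barriers taken in electronic energy above the separated molecules at ωB97M-V/def2-TZVP//B3LYP-D3(BJ)/def2-SVP in the gas phase, came out 0.5 kcal/mol too small, which counts as a hit.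

The next question is how each path reaches its transition state. For following the bonds on each path, by bond order is meant the Wiberg bond order in the IAO basis, at B3LYP-D3(BJ)/def2-SVP. Take the path that joins C1 to C2 and N5 to C9: C1-C2 has covered 21% of the way to its product bond order at the transition state of the substituted carbon at carbon path, and N5-C9 has covered 29% of the way to its product bond order. Now the path that joins C1 to C9 and N5 to C2, where C1-C9 has covered 31% of the way to its product bond order at the transition state of the substituted carbon at nitrogen path, and N5-C2 has covered 17% of the way to its product bond order.

With both transition states in view, the substituted carbon at nitrogen path is favoured over the substituted carbon at carbon path, of the paths computed: the barrier in electronic energy above the separated molecules at ωB97M-V/def2-TZVP//B3LYP-D3(BJ)/def2-SVP in the gas phase of the substituted carbon at nitrogen path lies 3.0 kcal/mol below that of the substituted carbon at carbon path.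

What sets the two transition states apart? Where do they stand along the path? The transition state is early in both paths. How far have the new bonds come as a pair? The mean share of their change in bond order that the two forming bonds have made at the transition state of the substituted carbon at carbon path, 25%, and that at the transition state of the substituted carbon at nitrogen path, 24%, are about the same. How evenly do the two new bonds grow on each path? The synchronicity at the transition state of the substituted carbon at carbon path, 0.85, is larger than that at the transition state of the substituted carbon at nitrogen path, 0.72.

And the finished rings, set against the starting molecules? The reaction energy in electronic energy between the separate, relaxed molecules of the two sides at ωB97M-V/def2-TZVP//B3LYP-D3(BJ)/def2-SVP in the gas phase on the substituted carbon at nitrogen path, -70.3 kcal/mol, is lower than that on the substituted carbon at carbon path, -66.6 kcal/mol. One last pair of barriers completes the comparison: the barrier in electronic energy above the separated molecules at B3LYP-D3(BJ)/def2-SVP in the gas phase on the substituted carbon at carbon path, -0.2 kcal/mol, is higher than that on the substituted carbon at nitrogen path, -5.7 kcal/mol.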